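Okay, structures. I start with the azide, `C[N:5]=[N+:2]=[N-:7]`. N5 carries a methyl group. N5 is bonded to N2, N2 is bonded to N7, and N7 carries nothing else. That makes a chain of three nitrogens with a substituent at one end only. N2 has a formal plus charge and N7 a formal minus charge.

Now the alkene, `CS(=O)(=O)/[CH:3]=[CH:8]/C`. C3 carries the methanesulfonyl group. C8 carries a methyl group. Each of these two carbons also holds one hydrogen, and a double bond joins them.

Here is the whole step as drawn: `C[N:5]=[N+:2]=[N-:7].CS(=O)(=O)/[CH:3]=[CH:8]/C>>CS(=O)(=O)[C@@H:3]1[N:5](C)[N:2]=[N:7][C@H:8]1C`. I read the changes off it. N5, the nitrogen with the methyl group, ends up on C3, the carbon with the methanesulfonyl group. N7 ends up on C8, the carbon with the methyl group. N5-C3 forms. N7-C8 forms. Two bonds form, and the product has a ring of five atoms. C3-C8 drops to a single bond. N5-N2 drops to a single bond.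

As drawn, from left to right, this step is a 1,3-dipolar cycloaddition of an azide to an alkene.

I want numbers along the path now, so I fix what they mean. Unless the sentence names something else, read every energy as electronic energy at B3LYP-D3(BJ)/def2-SVP in the gas phase and every barrier as measured from the complex of the two partners. Bond orders are Wiberg bond orders in the IAO basis and charges are IAO charges.

I commit to following two pairs of atoms: N5 with C3, and N7 with C8. In the calculation, the point at 2% of the stretch of the path in which the bonds change has an electronic energy at B3LYP-D3(BJ)/def2-SVP in the gas phase of 8.1 kcal/mol above the complex of the two partners, with 2.54 Å for N5-C3 (bond order 0.06), 2.56 Å for N7-C8 (0.06).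

Now I look for the top of the climb. Where does the transition state lie? The transition state is reached at 49% of the stretch of the path in which the bonds change.

How high does it stand? The calculation gives a 19.8 kcal/mol barrier in electronic energy above the complex of the two partners at B3LYP-D3(BJ)/def2-SVP in the gas phase. Beside it I set a 23.4 kcal/mol barrier in electronic energy above the complex of the two partners at ωB97M-V/def2-TZVP//B3LYP-D3(BJ)/def2-SVP in the gas phase.

How far have the bond changes come at that point? Judged by how far the bond changes have come at the transition state, 39% on average (under 40% early, over 60% late), the transition state is early; the per cent of the stretch says where it lies on the way, which is another measure. The path has a single stage.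

Now I go over the top and look at N5 with C3 and N7 with C8 again. Computed, the point at 99% of the stretch of the path in which the bonds change has an electronic energy at B3LYP-D3(BJ)/def2-SVP in the gas phase of 10.5 kcal/mol below the complex of the two partners, with 1.55 Å for N5-C3 (bond order 0.94), 1.52 Å for N7-C8 (0.95).

From the point at 99% of that stretch the energy has 8.6 kcal/mol yet to fall to the minimum at the product end of the path. The step has a reaction energy of -19.1 kcal/mol in electronic energy between the minima at the two ends of the path at B3LYP-D3(BJ)/def2-SVP in the gas phase.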